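`N#C[C:4]1=[C:5](c2ccc([N+](=O)[O-])cc2)[O:3][C:2](=[O:9])[C:6]1=[O:8]>>N#C[C:4]([C:5](c1ccc([N+](=O)[O-])cc1)=[O:3])=[C:6]=[O:8].[C-:2]#[O+:9]`

`CCC[C:5]1=[C:4](C#N)[C:6](=[O:8])[C:2](=[O:9])[O:3]1>>CCC[C:5]([C:4](C#N)=[C:6]=[O:8])=[O:3].[C-:2]#[O+:9]`

The two reactions shown share their class: either one, taken from left to right as drawn, is a loss of carbon monoxide from a furan-2,3-dione to an alpha-oxoketene.

The 4-nitrophenyl member and the propyl member are built on the same labelled atoms. Each left-hand side is a single molecule with a five-membered ring. In that ring, O3 links C2 to C5, C5 is double-bonded to C4, and C6 joins C4 to C2. C2 carries O9 and C6 carries O8, each as a carbonyl oxygen, and C4 carries a cyano group. Each right-hand side holds two molecules: carbon monoxide, made of C2 and O9, and an open chain with all the other ring atoms in it.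

In both members, O3-C2 and C2-C6 break, and the ring is gone. No bond on the right-hand side joins two atoms that were unbonded on the left-hand side. The new features are bonds of altered order between atoms already joined: O3-C5 rises to a double bond, C6-C4 rises to a double bond, and C2-O9 rises to a triple bond. C4-C5 drops to a single bond.

The 4-nitrophenyl member has a 4-nitrophenyl group on C5, and the propyl member has a propyl group there. That group is what changes from one member to the other. It stands directly on C5, an atom whose bonds change. On the left-hand side C5 is a ring carbon; on the right-hand side it is the carbonyl carbon of the open chain, and the group is still bonded to it.

Both reaction energies are defined alike: the difference between the separate, relaxed molecules of the two sides, with the left-hand side subtracted; only the kind of energy changes; level and medium stay B3LYP-D3(BJ)/def2-SVP and the gas phase; neither kind of energy has structures of its own: structures and harmonic frequencies are those of B3LYP-D3(BJ)/def2-SVP; a difference of 1.0 kcal/mol or less is too close to call; above that, the lower reaction energy is the more negative or less positive one; free energy is meant at 298.15 K, with each molecule as an ideal gas at 1 atm; where one molecule becomes two, vibration is traded for the free motion of a further molecule, and the entropy so gained puts the reaction energy in free energy below the electronic one.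

In electronic energy the reaction energy of the 4-nitrophenyl member is 25.5 kcal/mol and that of the propyl member 23.2 kcal/mol; the propyl member's reaction energy is the lower of the two, by 2.3 kcal/mol.

The 4-nitrophenyl member's reaction energy in free energy amounts to 9.8 kcal/mol, the propyl member's to 7.8 kcal/mol; the difference comes to 2.0 kcal/mol, and the lower value belongs to the propyl member.

Run the propyl member's reaction forwards and the 4-nitrophenyl member's backwards, on paper: the energy of that exchange is the propyl member's reaction energy less the 4-nitrophenyl member's.

On going from electronic energy to free energy the reaction energy of the 4-nitrophenyl member shifts by -15.7 kcal/mol, the one of the propyl member by -15.4 kcal/mol; that takes the difference from -2.3 kcal/mol to -2.0 kcal/mol: a change of 0.3 kcal/mol.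

Within the class (341 counted pairs from 235 reactions), by size, reaction energies shift by 15.7 kcal/mol in the median and differences change by 0.3 kcal/mol; eight in ten differences change by no more than 0.6 kcal/mol; for the 196 pairs that can be ranked in electronic energy, the ranking in free energy is the same in 188, reversed in none and too close to call in 8; this pair is part of that count.

In the case of one more pair from this class, take the difference in free energy to be its value in electronic energy: within 0.6 kcal/mol of that value eight times out of ten; the lower member stays the lower in 188 of 196 pairs that can be ranked; the 0.3 kcal/mol of a difference compares with 15.7 kcal/mol for a reaction energy on its own: at least double; whether the harmonic treatment is right in itself, these counts do not say.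

For this pair the rule is off by 0.3 kcal/mol, a miss within the 0.6 kcal/mol that covers eight pairs in ten; the ranking is the same both times: the propyl member lies lower in electronic energy and in free energy.

How often such an estimate holds was counted on some computed cases of the class; for further cases it may hold less often.

The electronic reaction energies are better taken from ωB97M-V/def2-TZVP, which on the same geometries gives +15.7 kcal/mol for the 4-nitrophenyl member and +15.4 kcal/mol for the propyl member. By those values the two reaction energies are too close to rank. In free energy, by the same corrections as above, they become 0.0 kcal/mol for the 4-nitrophenyl member and 0.0 kcal/mol for the propyl member, so there the two reaction energies are too close to rank.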